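`C[S@:1](=[O:4])[CH2:9]/[CH:7]=[CH:2]/c1ccccn1`

Start with the bonds that have to be made and broken: C2-O4 has to form and C9-S1 has to break, in this reaction: `C[S@:1](=[O:4])[CH2:9]/[CH:7]=[CH:2]/c1ccccn1>>C[S:1][O:4][C@H:2](c1ccccn1)[CH:7]=[CH2:9]`. As drawn, from left to right, this step is a [2,3]-sigmatropic rearrangement of an allylic sulfoxide or selenoxide (the Mislow-Evans type).

What are you looking at on the left? A sulfoxide: S1 carries a methyl group, the oxygen O4 and the methylene carbon C9. The chain runs on from C9 to C7, and C7 is double-bonded to C2, with the trans arrangement as drawn. C2 carries a hydrogen and a pyridine ring, joined through the ring carbon next to the nitrogen. S1 is the stereocentre of this molecule.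

And on the right? A sulfenate ester, in which O4 links S1 to C2. S1-O4 drops to a single bond, C2-C7 drops to a single bond, and C7-C9 rises to a double bond, with C9 as the methylene end of a vinyl group on C2. C2, bearing O4, a hydrogen, the pyridine ring and that vinyl group, is the stereocentre of the product.

What do the reacting atoms form at the saddle point? A ring of five atoms: S1, O4, C2, C7 and C9.

The zero of every barrier is the reactant at its lowest located minimum; one level serves throughout, B3LYP-D3(BJ)/def2-SVP, and the energies are electronic; a solvent model enters by single points alone, on the geometries optimised in the gas phase. In the gas phase this step's barrier is 12.4 kcal/mol; in a conductor-like polarizable continuum model of acetonitrile it is 15.6 kcal/mol, a shift of +3.2 kcal/mol with the change of medium. Taking the 157 counted steps of the class together, eight of ten shifts lie from +1.9 kcal/mol to +3.4 kcal/mol, around a median of +2.8 kcal/mol; this step, itself counted, lies within that span. If a further step of this class is in question, the barrier in the conductor-like model of acetonitrile is estimated as the one in the gas phase plus 2.8 kcal/mol, the margin being 0.9 kcal/mol (so far does the span reach from its median); no error of a continuum model is in that margin, only the spread of the shift. For the step at hand, 12.4 kcal/mol plus 2.8 kcal/mol gives 15.2 kcal/mol; computed in the conductor-like model of acetonitrile, the barrier is 15.6 kcal/mol; the two lie 0.4 kcal/mol apart, inside the margin; had nothing been added, 3.2 kcal/mol would lie between the two. With the geometries unchanged, a better level, ωB97M-V/def2-TZVP, gives this step a gas-phase barrier of 25.8 kcal/mol.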